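`O=[C:2]=[C:3](F)F.FC(F)(F)[C:4]#[CH:7]>>O=[C:2]1[C:3](F)(F)[C:4](C(F)(F)F)=[CH:7]1`

`CC(=O)OC[C:3](COC(C)=O)=[C:2]=O.FC(F)(F)[C:4]#[CH:7]>>CC(=O)OC[C:3]1(COC(C)=O)[C:2](=O)[CH:7]=[C:4]1C(F)(F)F`

The two reactions drawn here belong to one class: read from left to right, each is a [2+2] cycloaddition of a ketene with an alkyne to a cyclobutenone.

Both reactions use the same alkyne, a terminal one: C7 carries the hydrogen, and C4 carries a trifluoromethyl group. Both also use a ketene, with C2 as the carbonyl carbon and C3 as the carbon at the other end of the ketene. The same atoms react in the fluoro member and in the acetoxymethyl member. Two bonds form: C3-C4 joins the end carbon of the ketene to the substituted alkyne carbon, and C2-C7 joins the carbonyl carbon to the alkyne carbon with the hydrogen. No bond breaks outright. C3-C2 drops to a single bond, and C7-C4 drops from a triple to a double bond. The oxygen stays on C2 as a carbonyl oxygen.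

The change between the two reactions lies on C3, an atom that gains a bond. In the fluoro member C3 carries two fluorine atoms. In the acetoxymethyl member it carries two acetoxymethyl groups, each a methylene joined to the oxygen of an acetate ester. The methylene carbons are attached directly to C3, and the ester parts lie beyond them.

Each product is a cyclobutenone, a four-membered ring with a ketone and one ring double bond. C2 is the ketone carbon, C7 and C4 are the alkene carbons, and C3 is the saturated ring carbon that keeps its two substituents.

Two barriers that lie 1.0 kcal/mol or less apart count as too close to call; the two barriers have the same kind of zero: the separated molecules; the numbers compared are electronic energies at B3LYP-D3(BJ)/def2-SVP; no structure is optimised anew in the solvent model: the geometries are the gas-phase ones. For the fluoro member the barrier in the gas phase is 8.3 kcal/mol, for the acetoxymethyl member it is 22.8 kcal/mol; the gap is 14.5 kcal/mol, and the lower barrier is the fluoro member's. The fluoro member comes to a barrier of 8.0 kcal/mol in a conductor-like polarizable continuum model of toluene, the acetoxymethyl member to one of 23.7 kcal/mol; between the two lies a gap of 15.7 kcal/mol, the fluoro member being the lower. With the change of medium the fluoro member's barrier moves by -0.3 kcal/mol and the acetoxymethyl member's by +0.9 kcal/mol; the gap between the two, counted as the acetoxymethyl member's barrier less the fluoro member's, changes from +14.5 kcal/mol to +15.7 kcal/mol, by 1.2 kcal/mol. Across 66 counted pairs of 59 reactions in this class, a gap moves by 0.3 kcal/mol in the median where a barrier moves by 0.8 kcal/mol (sizes alone), and by 0.8 kcal/mol or less in eight pairs of ten; among the 57 pairs with a called gap in the gas phase the order is the same in the conductor-like model of toluene for 56, the other way round for none and too close to call for 1; the count takes in this pair too. Should a further pair of this class come up, the estimate of the gap in the conductor-like model of toluene is the gap in the gas phase, to within 0.8 kcal/mol in eight cases of ten; the barriers themselves move at least twice as far: 0.8 kcal/mol in the median against 0.3 kcal/mol; these numbers are on the change of medium alone, not on how true the continuum model is. For this pair the gap's move is 1.2 kcal/mol: beyond the 0.8 kcal/mol that covers eight cases of ten; the order of the two holds, with the fluoro member the lower in the gas phase as in the conductor-like model of toluene.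

How often such an estimate holds was counted on some computed cases of the class; for further cases it may hold less often.

On the same geometries the more reliable ωB97M-V/def2-TZVP gives gas-phase barriers of 13.8 kcal/mol for the fluoro member and 32.8 kcal/mol for the acetoxymethyl member.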